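What stands at the reacting atoms can be read from the step as drawn: `[N-:9]=[N+:1]=[O:3].COC(=O)[C:4]1=[CH:2]C(=O)C=CC1=O>>COC(=O)[C@:4]12C(=O)C=CC(=O)[C@H:2]1[N:9]=[N:1][O:3]2`.

As drawn, from left to right, this step is a 1,3-dipolar cycloaddition of nitrous oxide to an alkene.

Which molecules meet? One is nitrous oxide, `[N-:9]=[N+:1]=[O:3]`, a chain of three atoms: N9 at one end with a formal negative charge, N1 in the middle with a formal positive charge, and O3 at the other end. The other is `COC(=O)C1=CC(=O)C=CC1=O`, a six-membered carbon ring with two ketone carbonyl carbons opposite each other, two carbon-carbon double bonds, and a methyl ester group on one ring carbon.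

What sits on the two alkene carbons that react? C4 bears the ester group and is bonded to one ketone carbonyl carbon. C2 bears a hydrogen and is bonded to the other ketone carbonyl carbon.

Which bonds are new? Two bonds form: O3-C4 and N9-C2.

Which bonds are gone? No pair of atoms comes apart. O3-N1 drops to a single bond, and C4-C2 drops to a single bond.

What is the product? It is one molecule, `COC(=O)[C@@:4]12[O:3][N:1]=[N:9][C@@H:2]1C(=O)C=CC2=O`, with a five-membered ring of O3, N1, N9, C2 and C4 and a double bond between the two nitrogens. This ring is fused to the six-membered carbon ring through C4-C2. C4 now carries O3, C2, the ester carbon and a ketone carbonyl carbon. C2 carries N9, C4, its hydrogen and the other ketone carbonyl carbon. The formal charges on N9 and N1 are absent from the product.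

Reaction energies are differences between the separate, relaxed molecules of the two sides; both levels are run on one set of geometries, from B3LYP-D3(BJ)/def2-SVP; the energies are electronic, in the gas phase.

This step's reaction energy reads 4.2 kcal/mol at B3LYP-D3(BJ)/def2-SVP and -2.2 kcal/mol at ωB97M-V/def2-TZVP; the shift is -6.4 kcal/mol; the reaction energy's sign turns between the two levels.

Among the 152 steps counted for this class, the shift has its median at -5.0 kcal/mol; -6.2 kcal/mol to -3.9 kcal/mol holds eight of ten; this step, one of those counted, lies under that span.

For a further step of this class, its reaction energy at B3LYP-D3(BJ)/def2-SVP less 5.0 kcal/mol stands for the one at ωB97M-V/def2-TZVP, give or take 1.2 kcal/mol, as far as that span reaches from the median; it is the shift's spread that the margin measures: how near either level comes to the true value is another matter.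

On this step: 4.2 kcal/mol less 5.0 kcal/mol gives -0.8 kcal/mol; the value computed at ωB97M-V/def2-TZVP is -2.2 kcal/mol; 1.4 kcal/mol apart, outside the margin.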